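`O=C(C(F)(F)F)/[CH:3]=[CH:8]/[CH2:1][O:6][C:7](C(Cl)(Cl)Cl)=[NH:4]`

Six atoms, C1, O6, C7, N4, C3 and C8, make up the ring in which the bonds change at the saddle point of `O=C(C(F)(F)F)/[CH:3]=[CH:8]/[CH2:1][O:6][C:7](C(Cl)(Cl)Cl)=[NH:4]>>O=C(C(F)(F)F)[C@H:3]([NH:4][C:7](C(Cl)(Cl)Cl)=[O:6])[CH:8]=[CH2:1]`. As drawn, from left to right, this step is a [3,3]-sigmatropic rearrangement of an allylic imidate to an amide (the Overman type). In the reactant, O6 links C1 to C7, and C7 carries a trichloromethyl group and a double bond to N4. C1 is joined to C8, which has a double bond to C3, and C3 bears a carbonyl group with a trifluoromethyl group on it. In the product, N4 stands on C3, O6 is a carbonyl oxygen on C7, and C8 and C1 form a terminal double bond. Read from the drawings, N4-C3 forms and O6-C1 breaks. C7-O6 rises to a double bond and N4-C7 drops to a single bond. C1-C8 rises to a double bond and C8-C3 drops to a single bond. The saddle point, a chair, and the minima on both sides were optimised at B3LYP-D3(BJ)/def2-SVP in the gas phase, and each other level here is a single point on those geometries.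

How high is the barrier to this step, and how far does that number differ from level to level? For what comes now, energies are given in electronic energy at B3LYP-D3(BJ)/def2-SVP in the gas phase and a barrier is counted from the reactant at its lowest located minimum, unless something else is named. Two of the other levels differ from the geometry's own level in the basis set alone. Going from B3LYP-D3(BJ)/def2-SVP to B3LYP-D3(BJ)/6-31G(d)//B3LYP-D3(BJ)/def2-SVP, in electronic energy in the gas phase, lowers the barrier, counted from the reactant at its lowest located minimum, by 1.2 kcal/mol. Next, going from B3LYP-D3(BJ)/def2-SVP to B3LYP-D3(BJ)/def2-TZVP//B3LYP-D3(BJ)/def2-SVP, in electronic energy in the gas phase, moves the barrier, counted from the reactant at its lowest located minimum, by 0.5 kcal/mol: the two values count as about the same. Three further levels use other functionals, and two of these also use another basis set. Among them, going from B3LYP-D3(BJ)/def2-SVP to M06-2X/6-311+G(d,p)//B3LYP-D3(BJ)/def2-SVP, in electronic energy in the gas phase, raises the barrier, counted from the reactant at its lowest located minimum, by 8.3 kcal/mol. Next in line, going from B3LYP-D3(BJ)/def2-SVP to PBE0-D3(BJ)/def2-SVP//B3LYP-D3(BJ)/def2-SVP, in electronic energy in the gas phase, raises the barrier, counted from the reactant at its lowest located minimum, by 4.5 kcal/mol. The third of them remains: going from B3LYP-D3(BJ)/def2-SVP to ωB97X-D/6-311+G(d,p)//B3LYP-D3(BJ)/def2-SVP, in electronic energy in the gas phase, raises the barrier, counted from the reactant at its lowest located minimum, by 6.9 kcal/mol.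

What are the barriers themselves? On the geometries optimised at B3LYP-D3(BJ)/def2-SVP, the saddle point's and those of the minima on both sides, the barrier in electronic energy above the reactant at its lowest located minimum in the gas phase comes to 33.9 kcal/mol at B3LYP-D3(BJ)/def2-SVP, 32.7 kcal/mol at B3LYP-D3(BJ)/6-31G(d), 34.4 kcal/mol at B3LYP-D3(BJ)/def2-TZVP, 42.2 kcal/mol at M06-2X/6-311+G(d,p), 38.4 kcal/mol at PBE0-D3(BJ)/def2-SVP and 40.8 kcal/mol at ωB97X-D/6-311+G(d,p).

What separates the two ends of the path? The step carries a -13.4 kcal/mol reaction energy in electronic energy between the reactant and the product, each at its lowest located minimum at B3LYP-D3(BJ)/def2-SVP in the gas phase. Beside it stands a -12.4 kcal/mol reaction energy in electronic energy between the reactant and the product, each at its lowest located minimum at B3LYP-D3(BJ)/6-31G(d)//B3LYP-D3(BJ)/def2-SVP in the gas phase. Next comes a -11.5 kcal/mol reaction energy in electronic energy between the reactant and the product, each at its lowest located minimum at B3LYP-D3(BJ)/def2-TZVP//B3LYP-D3(BJ)/def2-SVP in the gas phase. The three remaining levels give a -11.6 kcal/mol reaction energy in electronic energy between the reactant and the product, each at its lowest located minimum at M06-2X/6-311+G(d,p)//B3LYP-D3(BJ)/def2-SVP in the gas phase, a -14.1 kcal/mol reaction energy in electronic energy between the reactant and the product, each at its lowest located minimum at PBE0-D3(BJ)/def2-SVP//B3LYP-D3(BJ)/def2-SVP in the gas phase and a -13.6 kcal/mol reaction energy in electronic energy between the reactant and the product, each at its lowest located minimum at ωB97X-D/6-311+G(d,p)//B3LYP-D3(BJ)/def2-SVP in the gas phase.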